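Reactant end of the path, no bond touched yet, and the step as drawn is `CC(=O)[C:4]1=[CH:7][CH:1]=[CH:9]C[CH2:3]1>>CC(=O)[C:4]1=[CH:3]C[CH2:9][CH:1]=[CH:7]1`. The step drawn here, read from left to right, is a [1,5]-sigmatropic hydrogen shift.

Note to self, reading the reactant slowly. It is a six-membered ring of carbons with an acetyl group attached, a cyclohexadiene bearing a methyl ketone. Walking round the ring from C4: C7, C1, C9, then one unlabelled methylene carbon, then C3, and back to C4. The drawn double bonds are C4-C7 and C1-C9, linked through the single bond C7-C1, which gives a conjugated diene with C4 at one end and C9 at the other. C3 is a ring methylene, and H3 is one of its two hydrogens. C7, C1 and C9 carry one hydrogen each.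

Now the groups at the reacting atoms. The acetyl group is the one substituent on the ring, and its carbonyl carbon is bonded to C4, so C4 has no hydrogen and stands directly next to C3, the carbon holding H3. C7, C1 and C9 bear nothing beyond their hydrogens. The unlabelled methylene is bonded to both C3 and C9, and it takes no part in the bond changes.

What has to change: H3 goes from C3 to C9. H3-C9 forms and H3-C3 breaks. Along the chain of five carbons from C3 to C9 the drawn bonds swap order: C3-C4 rises to a double bond, C7-C1 rises to a double bond, C4-C7 drops to a single bond, and C1-C9 drops to a single bond. No carbon-carbon bond forms or breaks outright, and the ring of the product is six-membered as well.

The product then reads: C3 is a ring carbon with one hydrogen, double-bonded to C4, and C7 is double-bonded to C1. C9 is now a methylene, bonded to the unlabelled methylene. The diene runs C3, C4, C7, C1, and the acetyl group stays on C4, which is now an inner carbon of the diene, where in the reactant it was an end carbon.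

Question for the path: how far have H3-C9 and H3-C3 come at the saddle point?

Counted from the minimum at the reactant end of the path, the energies are electronic, at B3LYP-D3(BJ)/def2-SVP in the gas phase; how far a bond has come is measured by the share made of its change in Wiberg bond order from end to end of the path. The barrier comes to 44.8 kcal/mol, the reaction energy to +3.0 kcal/mol. At the saddle point H3-C9 measures 1.50 Å (bond order 0.45) and H3-C3 measures 1.52 Å (bond order 0.43). There the two forming and breaking bonds have come 51% of their way on the mean; in its class, 508 steps computed alike, the median is 49% and eight of ten lie between 47% and 51%: this step lies at the upper edge of that span, within a point of its end. Of these steps the half with a reaction energy of -3.4 kcal/mol or under has its saddle points at a median of 49%, the other half at 50%: within a point of each other: in this class the two halves do not part; this step is of the half with the higher reaction energies. Its class beside two others computed alike, in the order of their median reaction energies; each gives that median and the median of how far the bonds have come at the saddle points: a 1,3-dipolar cycloaddition of an azomethine ylide to an alkyne, 123 steps: -67.2 kcal/mol, 21%; a 1,3-dipolar cycloaddition of an azide to an alkene, 434 steps: -21.0 kcal/mol, 35%; this step's class, 508 steps: -3.4 kcal/mol, 49%. Within 2 points of the median of this step's class: there lie eight of ten or more of its steps, and so much a next step of the class has to allow for.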